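`O=[N+]([O-])c1ccc([C:2]#[N+:9][CH2-:6])cc1.COC[C:4]#[CH:1]>>COC[C:4]1=[CH:1][CH2:6][N:9]=[C:2]1c1ccc([N+](=O)[O-])cc1`

`O=[N+]([O-])c1ccc([C:2]#[N+:9][CH2-:6])cc1.C1CC1[C:4]#[CH:1]>>O=[N+]([O-])c1ccc([C:2]2=[N:9][CH2:6][CH:1]=[C:4]2C2CC2)cc1`

One class holds both reactions shown: taken from left to right as drawn, either one is a 1,3-dipolar cycloaddition of a nitrile ylide to an alkyne.

The single change between the two structures is the group on C4: methoxymethyl in the methoxymethyl member, cyclopropyl in the cyclopropyl member. The left-hand side of each reaction holds two molecules. One is the same nitrile ylide in both members, a chain of C2, N9 and C6 in which C2 carries a phenyl ring with a nitro group para to it, N9 carries a positive formal charge and the methylene carbon C6 a negative one. The other molecule is a terminal alkyne, with C1 as its end carbon and C4 as the carbon that bears the varied group. The right-hand side of each reaction is one molecule with a ring of five atoms: C2, C4, C1, C6 and N9. This molecule has two bonds that the left-hand side lacks, C2-C4 and C6-C1. C4-C1 is drawn as a triple bond on the left-hand side and as a double bond on the right-hand side, and C2-N9 is drawn in the same way. The formal charges on N9 and C6 are gone. The varied group sits directly on C4, an atom whose bonds change, on both sides: on an alkyne carbon on the left-hand side and on a ring carbon on the right-hand side.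

The same structures, optimised at B3LYP-D3(BJ)/def2-SVP, are used for both kinds of energy, and the harmonic frequencies come from that level; neither the level nor the medium changes: each number is a reaction energy at B3LYP-D3(BJ)/def2-SVP in the gas phase; reaction energies are ranked with their signs, the more negative being the lower, and not ranked at 1.0 kcal/mol or less apart; right-hand side less left-hand side, taken between the separate, relaxed molecules of the two sides: that is either member's reaction energy; in the free energies the temperature is 298.15 K and each molecule is an ideal gas at 1 atm; a product that is one molecule has less free motion than the two reactants had, and only the free energy counts that loss of entropy.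

In electronic energy the methoxymethyl member shows a reaction energy of -96.3 kcal/mol, the cyclopropyl member one of -92.4 kcal/mol; the difference comes to 3.9 kcal/mol, and the lower value belongs to the methoxymethyl member.

In free energy, -75.6 kcal/mol is computed as the reaction energy of the methoxymethyl member, -72.3 kcal/mol as that of the cyclopropyl member; the difference comes to 3.3 kcal/mol, and the lower value belongs to the methoxymethyl member.

The difference, the cyclopropyl member's reaction energy less the methoxymethyl member's, is what a formal exchange would cost or give: the cyclopropyl member's reaction forwards together with the methoxymethyl member's backwards.

On going from electronic energy to free energy the reaction energy of the methoxymethyl member shifts by +20.7 kcal/mol, the one of the cyclopropyl member by +20.1 kcal/mol; the difference between the two changes by 0.6 kcal/mol, from +3.9 kcal/mol to +3.3 kcal/mol.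

For 330 counted pairs from 305 reactions of the class, by size, reaction energies shift by 19.2 kcal/mol in the median and differences change by 0.4 kcal/mol; eight in ten differences change by no more than 0.8 kcal/mol; ranking is possible in electronic energy for 193 pairs: in free energy the ranking comes out the same in 169, opposite in none, too close to call in 24; this pair was itself counted for the class.

If a further pair from the class is to be judged, take the difference in free energy to be its value in electronic energy: within 0.8 kcal/mol of that value eight times out of ten; in 169 of the 193 ranked pairs the lower member stays the same; one reaction energy alone shifts by 19.2 kcal/mol in the median, at least double the 0.4 kcal/mol of a difference; agreement between the two settings is counted; the accuracy of the harmonic treatment is a separate matter.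

For this pair the rule is off by 0.6 kcal/mol, a miss within the 0.8 kcal/mol that covers eight pairs in ten; the ranking is the same both times: the methoxymethyl member lies lower in electronic energy and in free energy.

How often such an estimate holds was counted on some computed cases of the class; for further cases it may hold less often.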